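Let us put the step on the board: `c1(ccnc2c(C(c3cccs3)=O)cnn12)-c1cc(NC(=O)CC[C:5]#[CH:1])ccc1.Fc1ccc(cc1)C[N:3]=[N+:4]=[N-:7]>>C(CC(Nc1cccc(-c2n3c(c(cn3)C(c3cccs3)=O)ncc2)c1)=O)[c:5]1[cH:1][n:3](Cc2ccc(F)cc2)[n:4][n:7]1`. The drawing shows a cycloaddition of an azide to a terminal alkyne that gives the 1,4-triazole. We begin by reading the drawing. In the substrate, C1 carries the hydrogen of the triple bond. C5 carries a chain of two methylene groups that runs to the amide carbonyl. The amide nitrogen sits on a benzene ring, and that ring bears a fused bicyclic unit with a ketone to a thiophene ring. In the fluorobenzyl azide, N3 carries the benzylic methylene group, N4 is the central nitrogen and N7 is the terminal one. We draw two new bonds, C1-N3 and C5-N7. The product carries a new five-membered ring.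

How high does the barrier lie, and how long are the forming bonds at the saddle point? We have a forecast to put on the board first. The forecaster was shown the drawings, the changing bonds, the method and what was asked, but no number. The forecaster reasoned that neither partner would be strongly activated. It judged that the amide carbonyl would be too remote to conjugate with the triple bond. The forecaster argued that the methylene group would insulate the fluorobenzyl ring from the azide. The heteroaryl ketone and the anilide portion should be electronic spectators. The barrier should therefore resemble that of a simple alkyl azide with a simple terminal alkyne. Its cost should lie in bending both the azide and the alkyne away from linearity. The forecaster expected some contact between the large aromatic substrate and the fluorobenzyl ring to be lost at the transition state, and that loss should add a little to the barrier. For the lengths, the forecaster reasoned that the alkyl chain would hinder approach at C5. It also assumed that the terminal azide nitrogen would be the slower partner in bond formation. C1-N3 should therefore be the shorter and more advanced bond, and C5-N7 the longer one.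

Now we turn to the calculation. The measure is gas-phase electronic energy, from the complex of both partners. The energies and coordinates were obtained with a neural network potential named OrbMol v2. The potential was fitted to ωB97M-V with def2-TZVPD. Geometries and energies both include a correction from a small network trained on related steps at the potential's target DFT level. For the step as a whole we write down an energy change of -71.9 kcal/mol between the minima at either end. For the height we came for, the computation finds a barrier that comes to 22.9 kcal/mol, and the blind forecast of 24.0 kcal/mol for the barrier ended up 1.1 kcal/mol too high. The barrier counts from a single conformer and arrangement of the partners, and a lower one is not ruled out.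

Bond orders (Wiberg) and charges come from GFN2-xTB. On the two partners, the substrate has given up electron density at the transition state, and the fluorobenzyl azide has taken up electron density at the transition state. Inside the alkyne and the azide we read a bond order of 2.57 for C1-C5 in the transition state, a bond order of 1.49 for N3-N4 and a bond order of 2.01 for N4-N7. Between the partners we read a bond order of 0.23 for C1-N3 and a bond order of 0.28 for C5-N7. The new ring has a C1-N3 separation of 1.35 Å at the product end and a C5-N7 distance of 1.36 Å at the path's product end. Turning to the bond at C1, we find C1-N3 measuring 2.18 Å in the transition state, and the guess of 2.05 Å for C1-N3 came out 0.13 Å too short. At C5 we find a C5-N7 length of 2.10 Å at the transition state, and the forecast of 2.23 Å for C5-N7 lay 0.13 Å too long.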